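`c1ccc([C:1]2(c3ccccc3)[N:2]=[N:8][CH2:4][S:5]2)cc1`

The reactant is a five-membered ring with two nitrogen atoms and one sulfur atom. N2 and N8 are joined by a double bond. N2 is bonded to C1, which bears two phenyl groups and is also bonded to S5. N8 is bonded to C4, a methylene that is also bonded to S5, so the sulfur stands between the two ring carbons. The reaction as drawn is `c1ccc([C:1]2(c3ccccc3)[N:2]=[N:8][CH2:4][S:5]2)cc1>>c1ccc([C-:1](c2ccccc2)[S+:5]=[CH2:4])cc1.[N:2]#[N:8]`.

As drawn, from left to right, this step is a loss of dinitrogen from a 2,5-dihydro-1,3,4-thiadiazole to a reactive thiocarbonyl ylide, which goes on to a thiirane in the Barton-Kellogg olefination.

Two bonds break, C4-N8 and N2-C1. The two nitrogen atoms leave as `[N:2]#[N:8]`, and C1, S5 and C4 stay linked in `[CH2:4]=[S+:5][C-:1](c1ccccc1)c1ccccc1`. N8-N2 goes from a double bond to a triple bond, and C4-S5 gains double-bond character. The drawing places a positive charge on S5 and a negative charge on C1.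

From the structures one would expect the two breaking bonds to differ. The forecaster reasoned that the two phenyl groups would delocalize the charge or radical character developing at C1 as N2-C1 stretched, and that the plain methylene at C4 would have no comparable help. It expected N2-C1 to be long at the transition state, while C4-N8 would only have begun to lengthen. The cleavage of C4-N8 should then follow as the nitrogen molecule left. The forecaster concluded that the path would run in one stage through one transition state. The forecaster judged that this transition state would be central. The forecaster reasoned that the phenyl groups at C1 should lower the barrier for this loss of dinitrogen.

For the path that follows, the level is B3LYP-D3(BJ)/def2-SVP in the gas phase and the energies are given in electronic energy, unless something else is named; a barrier is counted from the minimum at the reactant end of the path. The charges are IAO charges and the bond orders are of Wiberg's kind, in the IAO basis.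

Where does the transition state lie? The transition state lies at 48% of the stretch of the path in which the bonds change. The bonds to watch near that point are C4-N8 and N2-C1. 49% into the stretch of the path in which the bonds change, the electronic energy at B3LYP-D3(BJ)/def2-SVP in the gas phase stands at 19.6 kcal/mol above the minimum at the reactant end of the path; C4-N8 is 1.89 Å long (bond order 0.52), N2-C1 is 2.19 Å long (0.35).

How high is the climb? The calculation finds a barrier in electronic energy above the minimum at the reactant end of the path at ωB97M-V/def2-TZVP//B3LYP-D3(BJ)/def2-SVP in the gas phase that comes to 24.9 kcal/mol. Beside it stands a barrier in electronic energy above the minimum at the reactant end of the path at B3LYP-D3(BJ)/def2-SVP in the gas phase that comes to 19.6 kcal/mol. The blind forecast of 24.0 kcal/mol for the barrier in electronic energy above the minimum at the reactant end of the path at B3LYP-D3(BJ)/def2-SVP in the gas phase lies 4.4 kcal/mol over the calculated value.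

The blind forecast that the transition state would be central holds: the two breaking bonds have made 54% of their change in bond order at the transition state, on average: by that measure (under 40% early, over 60% late) it is central; where it lies on the way, in per cent of the stretch, is another measure. On the shape of the path, the blind forecast that the path would run in one stage holds: along the path the bonds change in one stage. And the sequence of the two breaking bonds? The forecast that N2-C1 would change before C4-N8 along the path has the numbers leaning in its favour: near the transition state they put N2-C1 ahead, though not by enough on every measure for a firm call.

The same pair of bonds, C4-N8 and N2-C1, comes up once more. 99% into the stretch of the path in which the bonds change, the electronic energy at B3LYP-D3(BJ)/def2-SVP in the gas phase stands at 3.8 kcal/mol above the minimum at the reactant end of the path; C4-N8 is 2.66 Å long (bond order 0.06), N2-C1 is 2.63 Å long (0.06).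

At 99% of that stretch the path is not yet at its end: the energy there lies 4.3 kcal/mol above the minimum at the product end of the path. The step has a reaction energy of -0.5 kcal/mol in electronic energy between the minima at the two ends of the path at B3LYP-D3(BJ)/def2-SVP in the gas phase.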